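How close can somebody get to the barrier and the transition state of this step by looking only at the structures?

Let us begin with what the forecaster could see, and what not. What it had was the drawn reaction, `N[C:2](O)=[O:8].C=[CH:7][N:1](C)C>>C=[CH:7][O:8][C@:2](N)(O)[N:1](C)C`, along with the bonds that change, the level and the medium. It had no energy, length or charge from the calculation. Here partner A is `N[C:2](=[O:8])O`, which bears C2 and O8, and partner B is `C=[CH:7][N:1](C)C`, which bears N1 and C7.

Read the drawing before anything else. N1 carries two methyl groups and the vinyl group, which is attached through C7. C2 carries an amino group and a hydroxy group, and it is double-bonded to O8. Two bonds form, N1-C2 and C7-O8. N1-C7 breaks, and C2-O8 drops to a single bond. The product therefore has C2 bonded to two nitrogens and two oxygens, with the vinyl group now on O8. The reacting atoms N1, C2, O8 and C7 form a ring of four atoms at the transition state.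

The forecaster reasoned that a ring of this size would give poor orbital overlap. It reasoned that the N1-C7 bond would be strong and partly double in character. It thought the lone pair on N1 would lose its conjugation with the alkene on the way. The forecaster assumed that the amino and hydroxy groups would deactivate the carbonyl toward addition. The forecaster inferred a figure for the barrier from these costs. The forecaster judged the step clearly endothermic because the product would lose the stabilisation of the carbonyl. It concluded that the transition state should be late. It expected the forming bond C7-O8 to be somewhat long compared with a finished single bond. It expected the breaking bond N1-C7 to be stretched well beyond its original length.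

Now the climb itself. What follows is electronic energy at M06-2X/def2-TZVP on geometries from B3LYP-D3(BJ)/def2-SVP in the gas phase wherever nothing else is named, with each barrier counted from the separated molecules. One figure from the calculation is a barrier in electronic energy above the separated molecules at B3LYP-D3(BJ)/def2-SVP in the gas phase that comes to 65.1 kcal/mol. The climb that concerns us comes out as a barrier in electronic energy above the separated molecules at M06-2X/def2-TZVP//B3LYP-D3(BJ)/def2-SVP in the gas phase that comes to 63.3 kcal/mol. The blind forecast of 49.0 kcal/mol for the barrier in electronic energy above the separated molecules at M06-2X/def2-TZVP//B3LYP-D3(BJ)/def2-SVP in the gas phase was 14.3 kcal/mol too low.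

Each partner pays a price to reach the saddle point. The electronic distortion energy of partner B at B3LYP-D3(BJ)/def2-SVP in the gas phase, 46.3 kcal/mol, is smaller than that of partner A, 51.6 kcal/mol. Against this stands an electronic interaction energy of -32.9 kcal/mol between the two distorted partners at the transition state at B3LYP-D3(BJ)/def2-SVP in the gas phase.

Next, the geometry of the saddle point, beginning with the new bond to oxygen. The optimised structure has C7-O8 at 1.70 Å at the transition state, against C7-O8 at 1.36 Å at the product end of the path. The blind forecast of 1.90 Å for C7-O8 at the transition state was 0.20 Å too long.

The breaking bond comes next. The path begins with N1-C7 at 1.37 Å at the reactant end of the path and arrives at N1-C7 at 1.71 Å at the transition state. The forecast of 2.00 Å for N1-C7 was 0.29 Å too long. The new nitrogen-carbon bond has N1-C2 at 1.56 Å, against N1-C2 at 1.43 Å at the product end of the path.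

How far has each bond come, and what happens to the charge? Charges are IAO charges and bond orders are Wiberg bond orders in the IAO basis, at B3LYP-D3(BJ)/def2-SVP. Between the partners, partner B has given up 0.21 e of charge at the transition state, and partner A has taken up 0.21 e of charge at the transition state. Along the path the bonds change in one stage, and along the path N1-C2 changes before N1-C7. For the new bond to nitrogen, N1-C2 has covered 77% of the way to its product bond order at the transition state. For the new bond to oxygen, C7-O8 has covered 53% of the way to its product bond order. For the breaking bond, N1-C7 has covered 47% of the way to its product bond order. On average the three forming and breaking bonds stand at 59% of their change in bond order.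

The blind forecast that the transition state would be late does not hold: this is a central transition state.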